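`O=[C:3]1[CH2:1]/[C:7](=C\Cc2ccccc2)[O:6]1`

Two bonds have to break, C1-C7 and C3-O6, and both lie in the four-membered ring of the reactant, `O=[C:3]1[CH2:1]/[C:7](=C\Cc2ccccc2)[O:6]1`. That ring holds C1, C3, O6 and C7. C1 is a methylene carbon, C3 carries the carbonyl oxygen outside the ring, and C7 carries a double bond to a carbon that bears the benzyl group. No bond forms between atoms that were apart. The pairs C1-C3 and O6-C7 stay joined, and each rises to a double bond. One fragment, `[CH2:1]=[C:3]=O`, keeps C1 and C3; the other, `[O:6]=[C:7]=CCc1ccccc1`, keeps C7 and O6. As drawn, from left to right, this step is a [2+2] cycloreversion of a 4-alkylidene beta-lactone to two ketenes.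

The saddle point and the minima on both sides were optimised at B3LYP-D3(BJ)/def2-SVP, and every other level here is a single point on those geometries. How high does the saddle point stand at the geometry's own level? What does each of the other levels do to that number? And where do the two separate ketenes lie relative to the reactant?

Unless something else is named, an energy here is an electronic energy at B3LYP-D3(BJ)/def2-SVP in the gas phase, and a barrier is counted from the reactant at its lowest located minimum. Two of the other levels share one basis set, and they come first. Going from B3LYP-D3(BJ)/def2-SVP to M06-2X/6-311+G(d,p)//B3LYP-D3(BJ)/def2-SVP, in electronic energy in the gas phase, moves the barrier, counted from the reactant at its lowest located minimum, by 0.9 kcal/mol, which counts as about the same. Going from B3LYP-D3(BJ)/def2-SVP to ωB97X-D/6-311+G(d,p)//B3LYP-D3(BJ)/def2-SVP, in electronic energy in the gas phase, raises the barrier, counted from the reactant at its lowest located minimum, by 1.4 kcal/mol. The remaining two levels share a second basis set. Going from B3LYP-D3(BJ)/def2-SVP to ωB97X-D/def2-TZVP//B3LYP-D3(BJ)/def2-SVP, in electronic energy in the gas phase, raises the barrier, counted from the reactant at its lowest located minimum, by 2.3 kcal/mol. Going from B3LYP-D3(BJ)/def2-SVP to ωB97M-V/def2-TZVP//B3LYP-D3(BJ)/def2-SVP, in electronic energy in the gas phase, raises the barrier, counted from the reactant at its lowest located minimum, by 1.8 kcal/mol.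

Now the barriers themselves, in the same order of levels. Reaching the saddle point from the lactone costs a 48.9 kcal/mol barrier in electronic energy above the reactant at its lowest located minimum at B3LYP-D3(BJ)/def2-SVP in the gas phase. The same structures carry a 49.9 kcal/mol barrier in electronic energy above the reactant at its lowest located minimum at M06-2X/6-311+G(d,p)//B3LYP-D3(BJ)/def2-SVP in the gas phase. The next single point yields a 50.3 kcal/mol barrier in electronic energy above the reactant at its lowest located minimum at ωB97X-D/6-311+G(d,p)//B3LYP-D3(BJ)/def2-SVP in the gas phase. Then comes a 51.2 kcal/mol barrier in electronic energy above the reactant at its lowest located minimum at ωB97X-D/def2-TZVP//B3LYP-D3(BJ)/def2-SVP in the gas phase. The series closes with a 50.7 kcal/mol barrier in electronic energy above the reactant at its lowest located minimum at ωB97M-V/def2-TZVP//B3LYP-D3(BJ)/def2-SVP in the gas phase.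

The remaining question concerns the two ends of the step, the lactone and the pair of ketenes, again level by level. For the step from `O=C1C/C(=C\Cc2ccccc2)O1` to `C=C=O` and `O=C=CCc1ccccc1`, the calculation yields a reaction energy in electronic energy between the separate, relaxed molecules of the two sides at B3LYP-D3(BJ)/def2-SVP in the gas phase that comes to 30.3 kcal/mol. The first single point on these minima has a reaction energy in electronic energy between the separate, relaxed molecules of the two sides at M06-2X/6-311+G(d,p)//B3LYP-D3(BJ)/def2-SVP in the gas phase that comes to 28.9 kcal/mol. The second has a reaction energy in electronic energy between the separate, relaxed molecules of the two sides at ωB97X-D/6-311+G(d,p)//B3LYP-D3(BJ)/def2-SVP in the gas phase that comes to 29.6 kcal/mol. Then comes a reaction energy in electronic energy between the separate, relaxed molecules of the two sides at ωB97X-D/def2-TZVP//B3LYP-D3(BJ)/def2-SVP in the gas phase that comes to 29.5 kcal/mol. The series closes with a reaction energy in electronic energy between the separate, relaxed molecules of the two sides at ωB97M-V/def2-TZVP//B3LYP-D3(BJ)/def2-SVP in the gas phase that comes to 30.1 kcal/mol.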